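`CN(C)[C@H]1[C@H](C=O)[C@@:2]2(C)[N:1]=[N:6][C@@H:5]1[N:8]=[N:7]2`

A: C2-N7 and N8-C5 are the bonds at stake in `CN(C)[C@H]1[C@H](C=O)[C@@:2]2(C)[N:1]=[N:6][C@@H:5]1[N:8]=[N:7]2>>CN(C)[C@H]1[C@H](C=O)[C:2](C)=[N:1][N:6]=[CH:5]1.[N:8]#[N:7]`. Both break, and no new bond joins atoms that were apart.

B: Then what do the structures say about the atoms that remain?

A: Three bridges of two atoms each span C2 and C5. One bridge is N1 and N6, one is N7 and N8, and the third is a pair of carbons. C2 carries the methyl group and C5 a hydrogen. The carbon bonded to C5 carries the dimethylamino group, and the carbon bonded to C2 carries the formyl group. On the right of the arrow, C2-N1 rises to a double bond, C5-N6 rises to a double bond, N7-N8 rises to a triple bond, and N6-N1 drops to a single bond. N7 and N8 leave as a separate molecule, and a six-membered ring stays behind.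

A: The step drawn here, read from left to right, is a retro-Diels-Alder loss of dinitrogen from the bicyclic adduct of an azine and an alkene.

B: Where was the geometry found?

A: The saddle point and the minima on both sides were optimised at B3LYP-D3(BJ)/def2-SVP. Every other level here is a single point on those geometries.

B: So what is open? How high is the barrier at each level, and how far does each level stand from the level of the geometry? And what is the reaction energy at each of them?

A: The shifts come first, and the convention for the energies comes before any number. Read every energy as electronic energy at B3LYP-D3(BJ)/def2-SVP in the gas phase unless the sentence names something else, and every barrier as measured from the reactant at its lowest located minimum.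

B: Start with M06-2X/6-31G(d). What does that single point do to the barrier?

A: From B3LYP-D3(BJ)/def2-SVP to M06-2X/6-31G(d)//B3LYP-D3(BJ)/def2-SVP the barrier, counted from the reactant at its lowest located minimum, rises by 1.2 kcal/mol; both barriers are in electronic energy in the gas phase.

B: And M06-2X/def2-TZVP?

A: From B3LYP-D3(BJ)/def2-SVP to M06-2X/def2-TZVP//B3LYP-D3(BJ)/def2-SVP the barrier, counted from the reactant at its lowest located minimum, moves by 0.5 kcal/mol, which counts as about the same; both barriers are in electronic energy in the gas phase.

B: How high are the barriers themselves, level by level?

A: On the geometries optimised at B3LYP-D3(BJ)/def2-SVP, the saddle point's and those of the minima on both sides, the barrier in electronic energy above the reactant at its lowest located minimum in the gas phase comes to 12.1 kcal/mol at B3LYP-D3(BJ)/def2-SVP, 11.1 kcal/mol at B3LYP-D3(BJ)/def2-TZVP, 13.3 kcal/mol at M06-2X/6-31G(d) and 12.6 kcal/mol at M06-2X/def2-TZVP.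

B: What about the step as a whole, with `CC1=NN=C[C@@H](N(C)C)[C@@H]1C=O` and `N#N` on the right?

A: For the whole step, the calculation gives a -31.4 kcal/mol reaction energy between the separate, relaxed molecules of the two sides, in electronic energy at B3LYP-D3(BJ)/def2-SVP in the gas phase.

B: And on the B3LYP-D3(BJ)/def2-TZVP single point?

A: That single point yields a -36.6 kcal/mol reaction energy between the separate, relaxed molecules of the two sides, in electronic energy at B3LYP-D3(BJ)/def2-TZVP//B3LYP-D3(BJ)/def2-SVP in the gas phase.

B: What does M06-2X/6-31G(d) give?

A: Its single point comes to a -31.9 kcal/mol reaction energy between the separate, relaxed molecules of the two sides, in electronic energy at M06-2X/6-31G(d)//B3LYP-D3(BJ)/def2-SVP in the gas phase.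

B: And the remaining level?

A: There the step stands at a -37.3 kcal/mol reaction energy between the separate, relaxed molecules of the two sides, in electronic energy at M06-2X/def2-TZVP//B3LYP-D3(BJ)/def2-SVP in the gas phase.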